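Notes to self on the fragmentation of `[H]/[N:4]=[C:1](/C/C=N/[H])[N:9](C)[CH3:7]`. Bonds to track, by label: H4-H7 forms; C7-H7 breaks, N9-C1 breaks, N4-H4 breaks. That is one new bond against three broken ones, all in the same step. With labels the reactant is `[H]/N=C/C/[C:1](=[N:4]/[H])[N:9](C)[CH3:7]`. C1 is the amidine carbon: it carries the imine nitrogen N4 with its hydrogen H4, and the dimethylamino nitrogen N9. C7 is one of the two methyl carbons on N9, and H7 is one of its hydrogens.

What comes out: H4 and H7 leave as `[H][H]`. Once N9-C1 breaks, the amino part is released as `[CH2:7]=[N:9]C`, where C7-N9 rises to a double bond. What is left of the chain is `[H]/N=C/C[C:1]#[N:4]`, in which C1 and N4 are drawn with a triple bond; the other imine end of the chain is untouched. At the saddle point the reacting atoms form a ring of six atoms: C1, N4, H4, H7, C7, N9.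

Bookkeeping on method: saddle point and the minima on both sides were optimised at B3LYP-D3(BJ)/def2-SVP in the gas phase; every other level is a single point on those structures. Convention for these notes: what follows is electronic energy at B3LYP-D3(BJ)/def2-SVP in the gas phase wherever nothing else is named, with each barrier counted from the minimum at the reactant end of the path.

Questions to keep open. How high is the barrier for a step that breaks three bonds and makes one? What does each of the other levels give for it? What does the dispersion term do to it?

Barriers: with the saddle point and the minima on both sides kept as optimised at B3LYP-D3(BJ)/def2-SVP, the barrier in electronic energy above the minimum at the reactant end of the path in the gas phase comes to 77.1 kcal/mol at B3LYP-D3(BJ)/def2-SVP, 78.1 kcal/mol at B3LYP/def2-SVP, 82.2 kcal/mol at M06-2X/def2-TZVP and 82.4 kcal/mol at ωB97M-V/def2-TZVP.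

Reaction energies, in the same order of levels. The geometry's own level yields a 43.6 kcal/mol reaction energy in electronic energy between the minima at the two ends of the path at B3LYP-D3(BJ)/def2-SVP in the gas phase. Next comes a 40.5 kcal/mol reaction energy in electronic energy between the minima at the two ends of the path at B3LYP/def2-SVP//B3LYP-D3(BJ)/def2-SVP in the gas phase. Then there is a 41.3 kcal/mol reaction energy in electronic energy between the minima at the two ends of the path at M06-2X/def2-TZVP//B3LYP-D3(BJ)/def2-SVP in the gas phase. The remaining single point yields a 41.0 kcal/mol reaction energy in electronic energy between the minima at the two ends of the path at ωB97M-V/def2-TZVP//B3LYP-D3(BJ)/def2-SVP in the gas phase.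

Now the shifts of the barrier against the geometry's own level. On the dispersion term: at B3LYP-D3(BJ)/def2-SVP, in electronic energy, the D3(BJ) dispersion term moves the barrier, counted from the minimum at the reactant end of the path, by 0.9 kcal/mol, which counts as about the same. In electronic energy in the gas phase, the change from B3LYP-D3(BJ)/def2-SVP to M06-2X/def2-TZVP//B3LYP-D3(BJ)/def2-SVP raises the barrier, counted from the minimum at the reactant end of the path, by 5.0 kcal/mol. In electronic energy in the gas phase, the change from B3LYP-D3(BJ)/def2-SVP to ωB97M-V/def2-TZVP//B3LYP-D3(BJ)/def2-SVP raises the barrier, counted from the minimum at the reactant end of the path, by 5.3 kcal/mol.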